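`[CH3:3][OH:1].C[C@@H](c1ccccc1Cl)[CH:4]=[O:7]`

Take the bonds that have to be made and broken, H3-C4, H1-O7, H3-C3 and O1-H1, in this reaction: `[CH3:3][OH:1].C[C@@H](c1ccccc1Cl)[CH:4]=[O:7]>>[CH2:3]=[O:1].C[C@@H](c1ccccc1Cl)[CH2:4][OH:7]`. As drawn, from left to right, this step is an uncatalysed transfer of two hydrogens from an alcohol to a carbonyl group. What are the two molecules on the left? The alcohol is methanol, `[CH3:3][OH:1]`: C3 carries three hydrogens, H3 among them, and O1 carries H1. The other molecule is an aldehyde, `C[C@H]([CH:4]=[O:7])c1ccccc1Cl`. What stands at its reacting atoms? C4 carries one hydrogen and a double bond to O7, and it is joined to a carbon that bears a methyl group, a hydrogen and a benzene ring; that ring has a chlorine on the carbon next to the point of attachment. Where does each hydrogen go? H3 passes from C3 to C4: H3-C3 breaks and H3-C4 forms. H1 passes from O1 to O7: O1-H1 breaks and H1-O7 forms. And the two carbon-oxygen bonds? C3-O1 rises to a double bond, which gives formaldehyde, `[CH2:3]=[O:1]`. C4-O7 drops to a single bond, which gives the alcohol `C[C@H]([CH2:4][OH:7])c1ccccc1Cl`, where C4 bears the former H3 and O7 bears the former H1. The structures are the gas-phase ones throughout, and a solvent model is laid on them in single-point calculations; each barrier stands above the separated molecules; barriers are told in electronic energy, at B3LYP-D3(BJ)/def2-SVP. From a conductor-like polarizable continuum model of acetonitrile to the SMD (solvation model based on density) continuum model of acetonitrile this step's barrier goes from 22.8 kcal/mol to 22.2 kcal/mol, and the shift is -0.6 kcal/mol. In the class as counted, 249 steps, the shift of the barrier has -0.8 kcal/mol as its median and -1.0 kcal/mol to -0.5 kcal/mol as the span of eight in ten; this step belongs to those counted and lies within that span. With a further step of the class in view, to get the barrier in the SMD model of acetonitrile, take 0.8 kcal/mol off the one in the conductor-like model of acetonitrile; the margin on that is 0.3 kcal/mol (so far does the span reach from its median); what the margin covers is the shift's spread among the counted steps, not a model's error. With this step's own numbers the rule reads 22.8 kcal/mol less 0.8 kcal/mol, or 22.0 kcal/mol; the calculation in the SMD model of acetonitrile gives 22.2 kcal/mol, so that 0.2 kcal/mol lies between the two, inside the margin; the barrier in the conductor-like model of acetonitrile, left as it is, lies 0.6 kcal/mol from the value computed in the SMD model of acetonitrile. On the same geometries the more reliable ωB97M-V/def2-TZVP puts this step's gas-phase barrier 9.4 kcal/mol higher than B3LYP-D3(BJ)/def2-SVP does.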